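`CC(C)(C)[C:8]#[N+:7][CH-:2][C:1](C)=[O:4]>>CC(C)(C)[c:8]1[o:4][c:1](C)[cH:2][n:7]1`

`C[Si](C)(C)C[C:8]#[N+:7][CH-:2][C:1](C)=[O:4]>>C[Si](C)(C)C[c:8]1[o:4][c:1](C)[cH:2][n:7]1`

Read from left to right, both reactions drawn here are of one class: each is a ring closure of a C-acyl nitrile ylide to an oxazole.

Both reactions run on the same working part, the atoms C8, N7, C2, C1 and O4, all in one molecule with no second reagent. Each starting molecule is drawn with a formal plus on N7 and a formal minus on C2. C8 is triple-bonded to N7. C2 carries one hydrogen and links N7 to the carbonyl carbon C1, which holds a methyl group and the oxygen O4. The one new bond is C8-O4, and no bond breaks as drawn. In the same step C1-O4 drops to a single bond, C2-C1 rises to a double bond, and C8-N7 drops from a triple to a double bond. The formal charges are gone from the drawn product. The one thing changed is the group on C8, an atom that gains a bond: the tert-butyl member has a tert-butyl group there, and the (trimethylsilyl)methyl member has a methylene carbon on C8 that carries the trimethylsilyl group. Each product is an oxazole, a five-membered ring, with the methyl group on C1, a hydrogen on C2 and the varied group on C8.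

All barriers here are electronic energies from one level, B3LYP-D3(BJ)/def2-SVP; the energies in both media rest on the geometries optimised in the gas phase; gaps of 1.0 kcal/mol or less are left uncalled; for either member a barrier is the height above the reactant at its lowest located minimum.

In the gas phase the calculation gives 1.4 kcal/mol for the tert-butyl member and 2.0 kcal/mol for the (trimethylsilyl)methyl member; at 0.6 kcal/mol apart the two are too close to call.

For the tert-butyl member the barrier in a conductor-like polarizable continuum model of acetonitrile is 2.4 kcal/mol, for the (trimethylsilyl)methyl member it is 3.6 kcal/mol; the tert-butyl member's is the lower by 1.2 kcal/mol.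

The change from the gas phase to the conductor-like model of acetonitrile moves the tert-butyl member's barrier by +1.0 kcal/mol and the (trimethylsilyl)methyl member's by +1.6 kcal/mol; with its sign, as the (trimethylsilyl)methyl member's barrier less the tert-butyl member's, the gap reads +0.6 kcal/mol and then +1.2 kcal/mol: a move of 0.6 kcal/mol.

For the 39 pairs counted in this class, which 40 reactions make up, the median size of a barrier's move is 1.4 kcal/mol, that of a gap's move 0.5 kcal/mol; 1.1 kcal/mol or less is the move of eight gaps in ten; 22 of the pairs have a gap that is called in the gas phase: in the conductor-like model of acetonitrile the order is kept in 14 of these, turned round in none and too close to call in 8; the count takes in this pair too.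

If a further pair of this class is in question, the gap in the conductor-like model of acetonitrile is usually found within 1.1 kcal/mol of the gap in the gas phase; against a gap's 0.5 kcal/mol, a barrier's own median move is 1.4 kcal/mol: twice as much or more; the 1.1 kcal/mol comes from the spread of the gaps' moves and says nothing of the error of the continuum model.

The gap of this pair moves by 0.6 kcal/mol, which lies within the 1.1 kcal/mol that covers eight cases of ten; in the gas phase the two are too close to call; in the conductor-like model of acetonitrile the tert-butyl member has the lower barrier.

How often such an estimate holds was counted on some computed cases of the class; for further cases it may hold less often.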